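`C[n:8]1[n:4][n:7][c:3](-c2ccc(-c3ncco3)o2)[n:6]1`

The case discussed in this section begins with a limited view. The forecaster saw the structures and the bonds that change; it saw no energy, no length and no charge from the calculation. The reactant is a ring of five atoms, four nitrogens and one carbon, closed in the sequence N8, N4, N7, C3, N6. A methyl group sits on N8. On C3 stands a furan ring, which in turn carries an oxazole ring, so that three rings of five atoms are linked in a chain. The reaction as drawn is `C[n:8]1[n:4][n:7][c:3](-c2ccc(-c3ncco3)o2)[n:6]1>>C[N-:8][N+:6]#[C:3]c1ccc(-c2ncco2)o1.[N:4]#[N:7]`. The step drawn here, read from left to right, is a loss of dinitrogen from a 2,5-disubstituted tetrazole to a nitrile imine. Reading the two sides against each other, C3-N7 and N8-N4 break. The pair N4 and N7, already bonded to each other in the ring, leaves as dinitrogen, and the atoms N8, N6 and C3 stay behind as an open chain of three atoms with the methyl group at one end and the heteroaryl chain at the other.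

Three questions arise from these drawings: how high the barrier stands, how long the two breaking bonds are at the saddle point, and what the transition state looks like.

The forecaster reasoned that surrendering the stabilisation of the ring would make the step costly. It thought the conjugated chain on C3 would lower the barrier only slightly. It judged that the methyl group on N8 would help little. It expected the release of a small gas molecule to bring the free energy barrier below the electronic one. The forecaster inferred a single value for the free energy barrier from these considerations.

The geometry was approached in the same way. The forecaster reasoned that N8-N4 would be the weaker of the two breaking bonds. It expected the two cleavages to be coupled, with both bonds stretched at the saddle point. It expected C3-N7 to be the longer of the pair there, with N8-N4 slightly shorter. The forecaster concluded that the transition state would be late, since the stabilisation of the ring should be largely gone and both bonds should be stretched beyond their ring values.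

For the energetics, what follows is free energy (low modes after Grimme, 1 M) at ωB97M-V/def2-TZVP on geometries from B3LYP-D3(BJ)/def2-SVP in the gas phase wherever nothing else is named, with each barrier counted from the minimum at the reactant end of the path. Opening the ring and expelling dinitrogen costs a barrier of 47.2 kcal/mol in free energy (low modes after Grimme, 1 M) above the minimum at the reactant end of the path at ωB97M-V/def2-TZVP//B3LYP-D3(BJ)/def2-SVP in the gas phase. The blind forecast of 38.0 kcal/mol for the barrier in free energy (low modes after Grimme, 1 M) above the minimum at the reactant end of the path at ωB97M-V/def2-TZVP//B3LYP-D3(BJ)/def2-SVP in the gas phase was 9.2 kcal/mol too low. Across the whole step the calculation reports a reaction energy in free energy (low modes after Grimme, 1 M) between the minima at the two ends of the path at ωB97M-V/def2-TZVP//B3LYP-D3(BJ)/def2-SVP in the gas phase that comes to 16.2 kcal/mol. The path runs in one stage.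

The geometry of the ring comes next. The optimised ring starts with a C3-N7 distance of 1.36 Å at the reactant end of the path, and the saddle point has a C3-N7 distance of 1.81 Å at the transition state. The forecast of 2.02 Å for C3-N7 was 0.21 Å too long. The second breaking bond enters with an N8-N4 distance of 1.33 Å at the reactant end of the path, and the same saddle point has an N8-N4 distance of 2.12 Å at the transition state. The forecast of 1.86 Å for N8-N4 was 0.26 Å too short.

For the state of the bonding at that point, bond orders are Wiberg bond orders in the IAO basis and charges are IAO charges, at B3LYP-D3(BJ)/def2-SVP. The atom bearing the methyl group is described by N8 with a charge of 0.15 e at the reactant end of the path and N8 with a charge of -0.15 e at the transition state. The ring carbon is described by C3 with a charge of 0.16 e at the reactant end of the path and C3 with a charge of 0.08 e at the transition state. The remaining ring bonds appear as C3-N6 with a bond order of 1.81, N4-N7 with a bond order of 2.49 and N6-N8 with a bond order of 1.44. For the two breaking bonds, the bond order of C3-N7 at the transition state, 0.52, is larger than that of N8-N4, 0.35.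

The saddle point carries a single imaginary frequency of 429i cm-1. C3-N7 makes up 78% of the stretching of the two breaking bonds in the imaginary mode, and N8-N4 makes up 22% of the stretching of the two breaking bonds in the imaginary mode. Between the two breaking bonds the calculation finds a synchronicity of 0.91 at the transition state. C3-N7 stands at 61% of its change in bond order at the transition state, and N8-N4 stands at 73% of its change in bond order. The two breaking bonds have made 67% of their change in bond order on average. As to the look of the transition state, the blind forecast that the transition state would be late holds: the saddle point is late.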